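Start with what is drawn. The diene `[CH2:5]=[CH:8]/[CH:3]=[CH:6]/SCC` carries an ethylthio group on C6, one end of its four-carbon chain; the other end, C5, is a plain methylene. The alkene `N#C/[CH:1]=[CH:7]\C#N` has a cyano group on each of its two carbons, C1 and C7, both on the same side of the double bond. The product `CCS[C@@H:6]1[CH:3]=[CH:8][CH2:5][C@@H:1](C#N)[C@H:7]1C#N` is a cyclohexene, so two new bonds are needed: C5-C1 forms and C6-C7 forms. That puts the sulfur-bearing carbon C6 next to the cyano-bearing C7 in the new ring. Within the diene, C5-C8 drops to a single bond, C3-C6 drops to a single bond, and C8-C3 rises to a double bond. In the alkene, C1-C7 drops to a single bond. At the saddle point the reacting atoms form a ring of six atoms, and the approach located is the exo one.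

The saddle point and the minima on both sides were optimised at B3LYP-D3(BJ)/def2-SVP, and every other level is a single point on those structures. How high is the barrier at the geometry's own level, and what number does each of the other levels attach to it? A word on bookkeeping comes ahead of any energy: barriers are counted from the separated molecules; unless something else is named they are given in electronic energy, in the gas phase, at B3LYP-D3(BJ)/def2-SVP.

For the climb to the saddle point, keeping the structures of the saddle point and of the minima on both sides as B3LYP-D3(BJ)/def2-SVP gave them, the barrier in electronic energy above the separated molecules in the gas phase is 7.5 kcal/mol at B3LYP-D3(BJ)/def2-SVP, 18.9 kcal/mol at B3LYP/def2-SVP, 10.6 kcal/mol at M06-2X/6-31G(d), 7.9 kcal/mol at PBE0-D3(BJ)/def2-TZVP, 14.5 kcal/mol at ωB97M-V/def2-TZVP and 15.3 kcal/mol at ωB97X-D/def2-TZVP.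

The reaction energies are a separate matter. The geometry's own level yields a reaction energy in electronic energy between the separate, relaxed molecules of the two sides at B3LYP-D3(BJ)/def2-SVP in the gas phase that comes to -44.2 kcal/mol. For the product side the calculation also returns a reaction energy in electronic energy between the separate, relaxed molecules of the two sides at M06-2X/6-31G(d)//B3LYP-D3(BJ)/def2-SVP in the gas phase that comes to -50.7 kcal/mol. Then there is a reaction energy in electronic energy between the separate, relaxed molecules of the two sides at PBE0-D3(BJ)/def2-TZVP//B3LYP-D3(BJ)/def2-SVP in the gas phase that comes to -48.4 kcal/mol.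

Now the shifts in the barrier against the geometry's own level. As for the dispersion term, at B3LYP-D3(BJ)/def2-SVP, in electronic energy, the D3(BJ) dispersion term lowers the barrier, counted from the separated molecules, by 11.4 kcal/mol. Going from B3LYP-D3(BJ)/def2-SVP to M06-2X/6-31G(d)//B3LYP-D3(BJ)/def2-SVP, in electronic energy in the gas phase, raises the barrier, counted from the separated molecules, by 3.1 kcal/mol. Going from B3LYP-D3(BJ)/def2-SVP to PBE0-D3(BJ)/def2-TZVP//B3LYP-D3(BJ)/def2-SVP, in electronic energy in the gas phase, moves the barrier, counted from the separated molecules, by 0.4 kcal/mol, which counts as about the same. Going from B3LYP-D3(BJ)/def2-SVP to ωB97M-V/def2-TZVP//B3LYP-D3(BJ)/def2-SVP, in electronic energy in the gas phase, raises the barrier, counted from the separated molecules, by 7.0 kcal/mol. Going from B3LYP-D3(BJ)/def2-SVP to ωB97X-D/def2-TZVP//B3LYP-D3(BJ)/def2-SVP, in electronic energy in the gas phase, raises the barrier, counted from the separated molecules, by 7.8 kcal/mol.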